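`O=C(O[C:1]1([C:2](=[O:3])[NH:7][c:5]2ccc([N+](=O)[O-])c[cH:4]2)C(=O)c2ccccc2C1=O)c1ccc(C(F)(F)F)cc1`

The part that moves is the bond C2-N7, the link between a carbonyl carbon and an amide nitrogen in this molecule: `O=C(O[C:1]1([C:2](=[O:3])[NH:7][c:5]2ccc([N+](=O)[O-])c[cH:4]2)C(=O)c2ccccc2C1=O)c1ccc(C(F)(F)F)cc1`. The motion is a turn about the carbon-nitrogen bond in an N-aryl amide. On the nitrogen side stand H7 and an aryl ring entered at C5, a benzene ring with a nitro group opposite the point of attachment; C4 is the ring carbon beside C5 that carries a hydrogen. On the carbon side stand O3 and C1, a fully substituted ring carbon. C1 lies between the ketone carbons of a cyclic diketone fused to a benzene ring, and it also carries the oxygen of an ester, whose acyl part is a benzoyl group with a trifluoromethyl group at the far end of its ring. The neural network potential OrbMol v2 produced both energies and geometries.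

The drawing gives connections alone and leaves several matters open. Which group on nitrogen faces O3 at the start, and which at the end? How much longer does C2-N7 become at the top of the climb? Does nitrogen keep its bonds in a single plane there? Do the neighbouring bonds C2-O3 and C2-C1 respond? Does the aryl ring stay put while the amide turns? What does the climb cost, and how do the end forms compare?

The end forms come first. In the form it leaves C5 stands on the side of O3, and in the form it reaches H7 does. The torsion angles follow the turn. The torsion angle O3-C2-N7-H7 reads 70° at the saddle point, against about 175° in the form it leaves and about -5° in the form it reaches. The torsion angle O3-C2-N7-C5 is about 0° in the form it leaves, -69° at the saddle and about -175° in the form it reaches. At the saddle point both groups on N7 lean toward O3, one on each face of the carbonyl plane. C2-N7 measures 1.44 Å at the saddle point, against 1.37 Å in the form it leaves and 1.37 Å in the form it reaches. The geometry at nitrogen comes next. The sum of the three bond angles at N7 reads about 345° at the saddle point, against 360° in the form it leaves and 359° in the form it reaches. The neighbouring bonds on the carbonyl carbon follow. C2-O3 measures 1.19 Å at the saddle point, against 1.20 Å in the form it leaves and 1.20 Å in the form it reaches. In the form it leaves C2-C1 is 1.55 Å, at the saddle point 1.52 Å, in the form it reaches 1.55 Å. The aryl ring answers the remaining question of shape. The group joined through N7-C5 turns as well. The departure from flat about N7-C5 is about 10° in the form it leaves, about 15° in the transition state and about 85° in the form it reaches. OrbMol v2 aims to copy ωB97M-V/def2-TZVPD.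

The energies come last. The zero is the starting minimum, in gas-phase electronic energy. The path climbs over a 12.0 kcal/mol barrier. A single starting conformer underlies the barrier. The second minimum sits 2.5 kcal/mol above the first. That form then stands behind a return barrier of 9.5 kcal/mol. Just one of the two paths over the top was calculated.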